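How high is the barrier of this step, and which number do I quote for it?

Let us start with what sits on the reacting atoms in `FC(F)[CH2:3][OH:7].CC[C:8](C(F)F)=[O:5]>>FC(F)[CH:3]=[O:7].CC[C@@H:8](C(F)F)[OH:5]`. C3 carries a difluoromethyl group, the hydrogen H3 and the oxygen O7, and O7 bears H7. C8 is a carbonyl carbon, double-bonded to O5, and it carries an ethyl group and a difluoromethyl group. As drawn, from left to right, this step is an uncatalysed transfer of two hydrogens from an alcohol to a carbonyl group. As drawn, H3-C3 and O7-H7 break, while H3-C8 and H7-O5 form. C3-O7 rises to a double bond, and C8-O5 drops to a single bond.

Before any number, here is what a blind forecast expected. The forecaster reasoned that a transfer with no metal or acid to hold the oxygens would be difficult. The forecaster thought that the hydride would have to move between two carbons while the proton moved too. The difluoromethyl group on C3 should make that carbon a poorer hydride donor. The one on C8 should make its carbon a better hydride acceptor. The forecaster judged that these two effects would roughly cancel. For the overall step, the forecaster reasoned that the aldehyde would be less stabilised than the ketone. It expected no comparable gain for the secondary alcohol over the primary one. It concluded that the step would be uphill.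

Now for the numbers, and first the convention: here the level is ωB97M-V/def2-TZVP//B3LYP-D3(BJ)/def2-SVP in the gas phase, energies are told in electronic energy and a barrier is measured from the separated molecules, save where something else is named. The calculation arrives at a barrier of 32.5 kcal/mol above the separated molecules, in electronic energy at ωB97M-V/def2-TZVP//B3LYP-D3(BJ)/def2-SVP in the gas phase. The blind forecast of 42.0 kcal/mol for the barrier in electronic energy above the separated molecules at ωB97M-V/def2-TZVP//B3LYP-D3(BJ)/def2-SVP in the gas phase turned out 9.5 kcal/mol too high.

That is one barrier of several for the same saddle point. Zero-point energy is the vibrational energy that a molecule keeps even at absolute zero. Next comes a barrier of 29.5 kcal/mol above the separated molecules, in electronic energy with zero-point energy at ωB97M-V/def2-TZVP//B3LYP-D3(BJ)/def2-SVP in the gas phase. Enthalpy gives a barrier of 28.8 kcal/mol above the separated molecules, in enthalpy at ωB97M-V/def2-TZVP//B3LYP-D3(BJ)/def2-SVP in the gas phase. Free energy brings a barrier of 42.6 kcal/mol above the separated molecules, in free energy (harmonic, 1 atm) at ωB97M-V/def2-TZVP//B3LYP-D3(BJ)/def2-SVP in the gas phase. The treatment of the low modes offers a barrier of 43.3 kcal/mol above the separated molecules, in free energy (low modes after Grimme, 1 atm) at ωB97M-V/def2-TZVP//B3LYP-D3(BJ)/def2-SVP in the gas phase. The standard state is the remaining choice, and it brings a barrier of 40.7 kcal/mol above the separated molecules, in free energy (harmonic, 1 M) at ωB97M-V/def2-TZVP//B3LYP-D3(BJ)/def2-SVP in the gas phase. Its partner with the Grimme low modes is a barrier of 41.4 kcal/mol above the separated molecules, in free energy (low modes after Grimme, 1 M) at ωB97M-V/def2-TZVP//B3LYP-D3(BJ)/def2-SVP in the gas phase.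

Now keep the geometries and vary the method. On the geometries optimised at B3LYP-D3(BJ)/def2-SVP, the saddle point's and those of the minima on both sides, the barrier in electronic energy above the separated molecules in the gas phase comes to 22.2 kcal/mol at B3LYP-D3(BJ)/def2-SVP, 30.9 kcal/mol at B3LYP/6-31G(d), 25.2 kcal/mol at B3LYP-D3(BJ)/6-31G(d), 31.9 kcal/mol at ωB97X-D/def2-TZVP and 32.5 kcal/mol at ωB97M-V/def2-TZVP. Set against the level of the geometries themselves, in electronic energy in the gas phase, the change from B3LYP-D3(BJ)/def2-SVP to B3LYP/6-31G(d)//B3LYP-D3(BJ)/def2-SVP raises the barrier, counted from the separated molecules, by 8.7 kcal/mol. In the same comparison, in electronic energy in the gas phase, the change from B3LYP-D3(BJ)/def2-SVP to B3LYP-D3(BJ)/6-31G(d)//B3LYP-D3(BJ)/def2-SVP raises the barrier, counted from the separated molecules, by 3.0 kcal/mol. Finally, in electronic energy in the gas phase, the change from B3LYP-D3(BJ)/def2-SVP to ωB97X-D/def2-TZVP//B3LYP-D3(BJ)/def2-SVP raises the barrier, counted from the separated molecules, by 9.7 kcal/mol.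

Where does the step lead? The path ends with a 6.1 kcal/mol reaction energy between the minima at the two ends of the path, in electronic energy at ωB97M-V/def2-TZVP//B3LYP-D3(BJ)/def2-SVP in the gas phase. The geometry's own level gives a 6.5 kcal/mol reaction energy between the minima at the two ends of the path, in electronic energy at B3LYP-D3(BJ)/def2-SVP in the gas phase. The calculation also has a 5.4 kcal/mol reaction energy between the separate, relaxed molecules of the two sides, in electronic energy at ωB97M-V/def2-TZVP//B3LYP-D3(BJ)/def2-SVP in the gas phase. The blind forecast of 4.0 kcal/mol for the reaction energy in electronic energy between the separate, relaxed molecules of the two sides at ωB97M-V/def2-TZVP//B3LYP-D3(BJ)/def2-SVP in the gas phase turned out 1.4 kcal/mol too low, which counts as a hit.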